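`CC(C)/[CH:5]=[S+:4]/[O-:3].C[C:1]#[C:7]Br`

Look at what stays the same in both reactions. One molecule is always `C[C:1]#[C:7]Br`, with its triple bond between C1 and C7 and its bromine on C7. The other always carries the chain C5, S4, O3, with a formal plus on S4 and a formal minus on O3. Here is the isopropyl member as drawn: `CC(C)/[CH:5]=[S+:4]/[O-:3].C[C:1]#[C:7]Br>>CC(C)[C@@H:5]1[S:4][O:3][C:7](Br)=[C:1]1C`. What must happen? Two new bonds form, C5-C1 and O3-C7, and the product holds a ring of five atoms: C5, S4, O3, C7 and C1. C5-S4 drops to a single bond, and C1-C7 goes from triple to double as drawn.

What has been changed? One group only, the one on C5. The isopropyl member has isopropyl there, and the second member starts from `[O-:3]/[S+:4]=[CH:5]/c1ccc(Br)cc1`, with 4-bromophenyl in its place. Where does that group sit relative to the reacting atoms? Directly on C5, an atom that gains a bond. That leaves you two open questions. What does the swap do to the barrier? And does it touch the new bond at C5 in a way that it does not touch the new bond at O3?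

Start with the barrier. The level is ωB97M-V/def2-TZVP//B3LYP-D3(BJ)/def2-SVP in the gas phase and the energies are given in electronic energy, unless something else is named; a barrier is counted from the separated molecules. The calculation finds that from the isopropyl member to the 4-bromophenyl member the barrier in electronic energy above the separated molecules at ωB97M-V/def2-TZVP//B3LYP-D3(BJ)/def2-SVP in the gas phase goes down by 3.2 kcal/mol, from 24.1 kcal/mol to 20.9 kcal/mol.

Now open each saddle point. The bond orders are of Wiberg's kind, in the IAO basis, at B3LYP-D3(BJ)/def2-SVP. The group sits on C5. The bond to ask about next is C5-C1, and its partner is O3-C7. How do the two stand in the isopropyl member? At the transition state of the isopropyl member, C5-C1 and O3-C7 are about equally far along. And with 4-bromophenyl on C5? At the transition state of the 4-bromophenyl member, C5-C1 and O3-C7 are about equally far along. Now set the members side by side: the two members are about the same in the mean share of their change in bond order that the two forming bonds have made, the share of its change in bond order that C5-C1 has made, the share of its change in bond order that O3-C7 has made and the synchronicity, all at the transition state. Where on the path do these saddle points lie? In the calculation, the transition state is early in both members.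

Where does the step end? Computed from the relaxed molecules, the reaction energy in electronic energy between the separate, relaxed molecules of the two sides at ωB97M-V/def2-TZVP//B3LYP-D3(BJ)/def2-SVP in the gas phase for the isopropyl member, -55.9 kcal/mol, and that for the 4-bromophenyl member, -55.3 kcal/mol, are about the same. A second pair of barriers closes the case: the barrier in electronic energy above the separated molecules at B3LYP-D3(BJ)/def2-SVP in the gas phase for the isopropyl member, 14.0 kcal/mol, is higher than that for the 4-bromophenyl member, 11.6 kcal/mol.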